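`O=[C:1]=[CH:6]Cl.C1COC([CH:4]=[O:8])O1`

Two bonds form: C6-C4 and C1-O8. The bond C6-C1 drops to a single bond, and C4-O8 drops to a single bond. In the ketene `O=[C:1]=[CH:6]Cl`, C1 carries the terminal oxygen and is doubly bonded to C6, which bears the chlorine and one hydrogen. In the aldehyde `[O:8]=[CH:4]C1OCCO1`, C4 is the carbonyl carbon, O8 is its oxygen, and C4 is attached to a five-membered ring that holds two oxygens. The product `O=[C:1]1[O:8][C@@H:4](C2OCCO2)[C@@H:6]1Cl` contains a four-membered ring of C1, C6, C4 and O8, with the chlorine on C6 and the five-membered ring on C4.

One saddle point links the two sides of this step. It and the minima on both sides were optimised at B3LYP-D3(BJ)/def2-SVP, and every other level here is a single-point energy on those structures. How high is the barrier at each level? What does each change of level do to that number, and in which direction? Barriers are counted from the separated molecules; unless something else is named they are given in electronic energy, in the gas phase, at B3LYP-D3(BJ)/def2-SVP.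

The two levels that keep the name of the geometry's functional come first. Set against B3LYP-D3(BJ)/def2-SVP, B3LYP/6-31G(d)//B3LYP-D3(BJ)/def2-SVP raises the barrier, counted from the separated molecules, by 4.9 kcal/mol, both in electronic energy in the gas phase (this shift includes the effect of dropping the dispersion correction). With the basis set alone changed, set against B3LYP-D3(BJ)/def2-SVP, B3LYP-D3(BJ)/def2-TZVP//B3LYP-D3(BJ)/def2-SVP raises the barrier, counted from the separated molecules, by 3.7 kcal/mol, both in electronic energy in the gas phase. The other three levels each carry a different functional. Set against B3LYP-D3(BJ)/def2-SVP, M06-2X/6-31G(d)//B3LYP-D3(BJ)/def2-SVP raises the barrier, counted from the separated molecules, by 2.9 kcal/mol, both in electronic energy in the gas phase. For the next of them, set against B3LYP-D3(BJ)/def2-SVP, PBE0-D3(BJ)/def2-TZVP//B3LYP-D3(BJ)/def2-SVP moves the barrier, counted from the separated molecules, by 0.7 kcal/mol, which counts as about the same, both in electronic energy in the gas phase. And for the last, set against B3LYP-D3(BJ)/def2-SVP, ωB97X-D/6-311+G(d,p)//B3LYP-D3(BJ)/def2-SVP raises the barrier, counted from the separated molecules, by 6.8 kcal/mol, both in electronic energy in the gas phase.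

What barrier, then, stands at each level? With the saddle point and the minima on both sides kept as optimised at B3LYP-D3(BJ)/def2-SVP, the barrier in electronic energy above the separated molecules in the gas phase comes to 10.8 kcal/mol at B3LYP-D3(BJ)/def2-SVP, 15.8 kcal/mol at B3LYP/6-31G(d), 14.5 kcal/mol at B3LYP-D3(BJ)/def2-TZVP, 13.7 kcal/mol at M06-2X/6-31G(d), 11.5 kcal/mol at PBE0-D3(BJ)/def2-TZVP and 17.6 kcal/mol at ωB97X-D/6-311+G(d,p).

The second question concerns the two ends of the step, with the ketene and the aldehyde on one side and the four-membered ring on the other. What energy lies between them at each level? At the level of the geometry, the calculation gives a reaction energy of -43.0 kcal/mol in electronic energy between the separate, relaxed molecules of the two sides at B3LYP-D3(BJ)/def2-SVP in the gas phase. The two levels that keep the functional's name give a reaction energy of -38.2 kcal/mol in electronic energy between the separate, relaxed molecules of the two sides at B3LYP/6-31G(d)//B3LYP-D3(BJ)/def2-SVP in the gas phase and a reaction energy of -35.7 kcal/mol in electronic energy between the separate, relaxed molecules of the two sides at B3LYP-D3(BJ)/def2-TZVP//B3LYP-D3(BJ)/def2-SVP in the gas phase. Next comes a reaction energy of -48.0 kcal/mol in electronic energy between the separate, relaxed molecules of the two sides at M06-2X/6-31G(d)//B3LYP-D3(BJ)/def2-SVP in the gas phase, then a reaction energy of -45.3 kcal/mol in electronic energy between the separate, relaxed molecules of the two sides at PBE0-D3(BJ)/def2-TZVP//B3LYP-D3(BJ)/def2-SVP in the gas phase. The last of the six levels gives a reaction energy of -42.5 kcal/mol in electronic energy between the separate, relaxed molecules of the two sides at ωB97X-D/6-311+G(d,p)//B3LYP-D3(BJ)/def2-SVP in the gas phase.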